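Chlorine and one hydrogen sit on the end carbon of the chloroketene `[O:9]=[C:1]=CCl`; that carbon is doubly bonded to the central ketene carbon C1, which in turn is doubly bonded to its oxygen, O9. In the other ketene, `C[C:7](F)=[C:2]=O`, a methyl group and a fluorine atom sit on the end carbon C7, which is doubly bonded to the central ketene carbon C2, and C2 carries its own oxygen by a double bond. Neither C1 nor C2 bears a group of its own, and C7 bears no hydrogen.

The two molecules join at these four atoms. C7-C1 forms, linking the carbon with methyl and fluorine to the central carbon of the chloroketene. C2-O9 forms, linking the central carbon of the other ketene to the oxygen of the chloroketene. C7-C2 drops to a single bond. C1-O9 drops to a single bond.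

The product, `C[C@:7]1(F)[C:2](=O)[O:9]/[C:1]1=C/Cl`, is a lactone with a four-membered ring. Going round the ring, one meets C7, C1, O9 and C2. Methyl and fluorine both stay on C7, which now has four single bonds and stands between C1 and C2. C2 keeps its own oxygen as the lactone carbonyl and is bonded to the ring oxygen O9. C1 keeps its double bond to the carbon with chlorine and hydrogen, and that double bond now stands outside the ring. The drawing fixes the configuration at C7 and the geometry of this outer double bond.

44 reactions that we have computed ourselves make up a card of this reaction's class: each, as drawn, a [2+2] cycloaddition of two ketenes to a 4-alkylidene beta-lactone (the diketene type), each with a path that joins its two ends; all of them pair ketene or a monosubstituted ketene with a disubstituted ketene, come from parent structures in which the group on the end carbon of one ketene and the second group, beside methyl, on the end carbon of the other are varied, and have 8 to 10 non-hydrogen atoms in all. Energies are electronic energies at ωB97M-V/def2-TZVP//B3LYP-D3(BJ)/def2-SVP in the gas phase; a barrier counts from the separated molecules. The card's barriers have a median of 15.7 kcal/mol; eight of ten lie between 9.5 kcal/mol and 20.2 kcal/mol. As an estimate for a member left out, the median of the others has a mean absolute error of 3.5 kcal/mol; for 43% of the members it lies within two kcal/mol. Left out in its turn, this reaction is given 15.9 kcal/mol. The barrier from the calculation itself is 12.6 kcal/mol. That lies inside the span of the card's middle eight tenths. The estimate came out 3.3 kcal/mol too high, a miss about as large as the card's mean error of 3.5 kcal/mol. At the saddle point, for C7-C1 the card's middle eight tenths run from 1.63 Å to 2.05 Å, the card's estimate is 1.91 Å, the calculated length 1.98 Å; for C2-O9 the card's middle eight tenths run from 2.18 Å to 2.51 Å, the card's estimate is 2.42 Å, the calculated length 2.42 Å. The saddle point is early, judged by how far the bond changes have come.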